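Start with what is drawn on the board, before any energy enters. One molecule is the nitrone `[CH2:8]=[N+:5]([O-:4])C(C)(C)C`. You see a tert-butyl group on the nitrogen N5, an oxygen O4 also on N5, and a bare methylene end, C8, double-bonded to N5. N5 carries a formal positive charge and O4 a formal negative charge. The other molecule is the alkyne `[CH:7]#[C:2]SC`. Its triple bond joins C2 and C7. C2 bears the methylthio group, and C7 bears only a hydrogen. The two ends of that triple bond differ, and the two ends of the three-atom unit C8, N5, O4 differ as well.

What can happen when these molecules meet? C8 and O4 must each find a carbon of the triple bond, and there are two ways of doing that. On the substituted carbon at oxygen path, C8-C7 forms and O4-C2 forms, as in `CC(C)(C)[N+:5](=[CH2:8])[O-:4].CS[C:2]#[CH:7]>>CS[C:2]1=[CH:7][CH2:8][N:5](C(C)(C)C)[O:4]1`. Its product is `CS[C:2]1=[CH:7][CH2:8][N:5](C(C)(C)C)[O:4]1`. On the substituted carbon at carbon path, C8-C2 forms and O4-C7 forms, as in `CC(C)(C)[N+:5](=[CH2:8])[O-:4].CS[C:2]#[CH:7]>>CS[C:2]1=[CH:7][O:4][N:5](C(C)(C)C)[CH2:8]1`. Its product is `CS[C:2]1=[CH:7][O:4][N:5](C(C)(C)C)[CH2:8]1`. In each drawn product, a five-membered ring carries N5 and O4 as neighbours, C2 and C7 are joined by a double bond, and C8-N5 drops to a single bond.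

How would you choose between them from the structures alone? The forecaster reasoned that the methylthio group would push electron density into the triple bond. The forecaster reasoned that C7 would be the nucleophilic carbon and that C2 would best accept electrons. The forecaster expected the nitrone to be most electrophilic at C8 and most nucleophilic at O4. The forecaster argued that the substituted carbon at oxygen path would pair C7 with C8 and O4 with C2. It reasoned that this pairing would let the developing charges reinforce each other. In the forecaster's view the substituted carbon at carbon path would reverse the pairing. It thought that this reversal would fight the natural polarization of both partners. The forecaster expected that the substituted carbon at oxygen path would have the lower barrier by a clear gap.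

Energies are given in electronic energy at ωB97M-V/def2-TZVP//B3LYP-D3(BJ)/def2-SVP in the gas phase, unless something else is named, and a barrier is counted from the separated molecules. The blind forecast that the substituted carbon at oxygen path would have the lower barrier does not hold: the barrier in electronic energy above the separated molecules at ωB97M-V/def2-TZVP//B3LYP-D3(BJ)/def2-SVP in the gas phase on the substituted carbon at carbon path, 10.2 kcal/mol, is lower than that on the substituted carbon at oxygen path, 11.4 kcal/mol. As for the size of the gap, the blind forecast of 3.0 kcal/mol for the gap by which the substituted carbon at oxygen path would lie below the other, both barriers taken in electronic energy above the separated molecules at ωB97M-V/def2-TZVP//B3LYP-D3(BJ)/def2-SVP in the gas phase, came out 4.2 kcal/mol too large.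

Now walk to each transition state in turn, and keep your eye on the two forming bonds. Take the substituted carbon at oxygen path, where the reacting atoms form a ring of five atoms. Its saddle point shows 2.10 Å for C8-C7 and 2.31 Å for O4-C2 at the transition state of the substituted carbon at oxygen path. Bond orders are Wiberg bond orders in the IAO basis, at B3LYP-D3(BJ)/def2-SVP. How far have those two bonds come? C8-C7 stands at 38% of its change in bond order at the transition state of the substituted carbon at oxygen path, and O4-C2 stands at 24% of its change in bond order.

Now the substituted carbon at carbon path, again with a ring of five reacting atoms. Here the optimised structure has 2.23 Å for C8-C2 and 2.05 Å for O4-C7 at the transition state of the substituted carbon at carbon path. And the bond orders on this path? C8-C2 stands at 31% of its change in bond order, and O4-C7 stands at 33% of its change in bond order. At the transition state of the substituted carbon at carbon path, O4-C7 and C8-C2 are about equally far along. Where on the way from reactants to product do these saddle points sit? The transition state is early in both paths.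

Put the two paths side by side once more. The barrier in electronic energy above the separated molecules at ωB97M-V/def2-TZVP//B3LYP-D3(BJ)/def2-SVP in the gas phase of the substituted carbon at carbon path lies 1.2 kcal/mol below that of the substituted carbon at oxygen path. The substituted carbon at carbon path is favoured over the substituted carbon at oxygen path, of the paths computed.

What about the two rings at the far end of each path? The reaction energy in electronic energy between the separate, relaxed molecules of the two sides at ωB97M-V/def2-TZVP//B3LYP-D3(BJ)/def2-SVP in the gas phase on the substituted carbon at oxygen path, -50.5 kcal/mol, and that on the substituted carbon at carbon path, -49.8 kcal/mol, are about the same. One more look at the two saddle points, this time with the method that supplied the geometries: the barrier in electronic energy above the separated molecules at B3LYP-D3(BJ)/def2-SVP in the gas phase on the substituted carbon at oxygen path, 5.3 kcal/mol, and that on the substituted carbon at carbon path, 5.4 kcal/mol, are about the same.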